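`N#Cc1ccc([C:7]#[N+:8][CH2-:2])cc1.Fc1cc(F)cc([C:1]#[N:9])c1`

The bonds to be made are C7-C1 and C2-N9, and the set of bonds to be broken is empty as drawn: `N#Cc1ccc([C:7]#[N+:8][CH2-:2])cc1.Fc1cc(F)cc([C:1]#[N:9])c1>>N#Cc1ccc([C:7]2=[N:8][CH2:2][N:9]=[C:1]2c2cc(F)cc(F)c2)cc1`. The step drawn here, read from left to right, is a 1,3-dipolar cycloaddition of a nitrile ylide to a cyano group.

The first reactant is the ylide, whose reacting part is a chain of three atoms: C7 is triply bonded to N8, and N8 is singly bonded to C2. N8 bears a formal positive charge. C2, a methylene end with two hydrogens, bears a formal negative charge. C7 bears a phenyl ring, and that ring has a cyano group para to C7. The second reactant is a phenyl ring with a cyano group, whose carbon is C1 and whose nitrogen is N9, and with two fluorines, each meta to C1.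

The product is a single neutral molecule built on a five-membered ring. Its ring atoms run C7, N8, C2, N9, C1, and C1 closes back onto C7. C7-C1 is a new carbon-carbon bond between the two carbons that bear phenyl rings. C2-N9 is a new carbon-nitrogen bond, and it places the methylene carbon between the two ring nitrogens. C1-N9, triple in the reactant, is drawn double in the ring. The ring's other double bond joins C7 to N8. The formal charges on N8 and C2 are absent from the product as drawn. Each of C7 and C1 has three neighbours in the product: two ring atoms and the ipso carbon of its phenyl ring.

Each reaction energy is taken between the separate, relaxed molecules of the two sides; all energies are electronic energies in the gas phase; the geometries come from B3LYP-D3(BJ)/def2-SVP and stay the same at both levels. For this step the calculation gives a reaction energy of -61.9 kcal/mol at B3LYP-D3(BJ)/def2-SVP and of -65.8 kcal/mol at ωB97M-V/def2-TZVP; the shift is -3.9 kcal/mol. Within the class, over 54 counted steps, shifts run from -3.8 kcal/mol to -2.5 kcal/mol in eight cases of ten, with a median of -3.0 kcal/mol; this step, not one of those counted, lies under that span. As to a further step of the class, the reaction energy at ωB97M-V/def2-TZVP is estimated as the one at B3LYP-D3(BJ)/def2-SVP less 3.0 kcal/mol, usually to within 0.8 kcal/mol, as far as that span reaches from the median; the margin tells how well the one level can stand in for the other in this class, not how accurate either is. This step by the rule: -61.9 kcal/mol less 3.0 kcal/mol comes to -64.9 kcal/mol; the calculation at ωB97M-V/def2-TZVP has -65.8 kcal/mol, a gap of 0.9 kcal/mol, outside the margin; the rule aside, 3.9 kcal/mol separates the value at B3LYP-D3(BJ)/def2-SVP from the value at ωB97M-V/def2-TZVP.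

How often such an estimate holds was counted on some computed cases of the class; for further cases it may hold less often.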